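Notes to self, starting from the bonds that change. The whole step as drawn: `OC[C@H]1[N:1]([CH3:4])[CH2:9]1>>OC[C@H]1[N+:1]([CH2-:4])=[CH:9]1.[H][H]`.

The reactant `OC[C@H]1[N:1]([CH3:4])[CH2:9]1` is a three-membered ring of one nitrogen and two carbons. N1 is the ring nitrogen and carries a methyl group, whose carbon is C4. C9 is the ring methylene carbon next to N1. The other ring carbon is the stereocentre and holds the hydroxymethyl group; neither takes part. H4 is one hydrogen of the methyl group, H9 one hydrogen on C9. Reading across the arrow: C4-H4 breaks, C9-H9 breaks, and H4-H9 forms, giving dihydrogen `[H][H]`. What remains is `OC[C@H]1[N+:1]([CH2-:4])=[CH:9]1`, drawn with a positive formal charge on N1, a negative one on C4, and N1-C9 rises to a double bond. Two bonds break and one bond forms. The reacting atoms H4, C4, N1, C9 and H9 close a ring of five atoms at the transition state.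

A point to keep in mind for the numbers at the far end: at the product end of the path the product molecules lie side by side in one complex.

How does the drawn pattern of formal charges compare with the computed charges on the five atoms?

The IAO charges on the named atoms, at B3LYP-D3(BJ)/def2-SVP, in e, each at the reactant end of the path, at the transition state and at the product end: C4 -0.27, -0.25, -0.34; H4 0.10, -0.07, -0.02; H9 0.12, 0.00, 0.01; C9 -0.18, -0.18, -0.25; N1 -0.27, -0.06, 0.05.

Which atom becomes more negative on the climb? H4 is the hydrogen leaving the methyl carbon, and among the named atoms H4 has become more negative by 0.17 e on the way to the transition state, more than any other. Which becomes more positive? N1 sits between the two carbons that give up a hydrogen, and among the named atoms N1 has become more positive by 0.21 e on the way to the transition state, more than any other.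

Next question: how far has each bond come at the saddle point, and do the two bonds from N1 to carbon change in order as well?

In the order reactant end of the path, transition state, product end, the bonds that change have these Wiberg orders (IAO basis, at B3LYP-D3(BJ)/def2-SVP): H4-H9 0.00, 0.70, 0.98; C4-H4 0.95, 0.23, 0.01; C9-H9 0.95, 0.27, 0.01; C4-N1 1.02, 1.37, 1.48; N1-C9 0.97, 1.20, 1.30.

Does one of the two carbon-hydrogen bonds run ahead of the other, or of the new bond between the hydrogens? In the calculation, the bonds that form or break have come about equally far at the transition state: between 71% and 76% of their change in bond order.

What does the motion across the saddle point look like? The frequency analysis says that the transition state has a single imaginary frequency of 671i cm-1; of the stretching of the three forming and breaking bonds in that mode C4-H4 and C9-H9 make up the largest shares, 47% and 45%. These are the methyl-side bond and the ring-side bond to the departing hydrogens.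

How high is the climb? For this loss of dihydrogen the calculation gives a barrier in electronic energy above the minimum at the reactant end of the path at ωB97M-V/def2-TZVP//B3LYP-D3(BJ)/def2-SVP in the gas phase that comes to 93.3 kcal/mol.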